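`O=C(C(F)(F)F)[C@H:5]1[CH:6]=[CH:2][CH2:9][C:1](=O)[O:3]1>>O=[C:1]=[O:3].O=C(C(F)(F)F)/[CH:5]=[CH:6]/[CH:2]=[CH2:9]`

`O=[C:1]1[CH2:9][CH:2]=[CH:6][C@H:5](C2CCCC2)[O:3]1>>O=[C:1]=[O:3].C1CCC(/[CH:5]=[CH:6]/[CH:2]=[CH2:9])C1`

The two reactions drawn here belong to one class: read from left to right, each is a retro-hetero-Diels-Alder loss of carbon dioxide from a 3,6-dihydro-2-pyranone to a diene.

Both reactions start from the same kind of ring and break it at the same places. Each starting molecule is a six-membered ring of five carbons and one oxygen, with a carbonyl carbon bonded to that oxygen and one carbon-carbon double bond. By the labels, the ring runs C1, O3, C5, C6, C2, C9 and back to C1; C1 carries the carbonyl oxygen, C6 and C2 share the double bond, and C9 is a methylene. Two bonds break, C9-C1 and C5-O3, and the ring opens. Along the carbon chain, C9-C2 rises to a double bond, C6-C5 rises to a double bond, and C2-C6 drops to a single bond. O3-C1 rises to a double bond. The one group that is changed stands on C5, directly on a reacting atom, at one end of the breaking C5-O3 bond. In the trifluoroacetyl member, it is a ketone carbonyl bearing a trifluoromethyl group, joined to C5 through the carbonyl carbon. The cyclopentyl member carries a saturated ring of five carbons there, joined by one of them. Each reaction gives carbon dioxide, built from C1, O3 and the carbonyl oxygen, and a diene with the chain C9, C2, C6, C5, the group staying on C5.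

A gap is called only where it is larger than 1.0 kcal/mol; electronic energy and the gas phase apply to every barrier here; each structure is the one optimised at B3LYP-D3(BJ)/def2-SVP, whatever the level of its energy; either member's barrier starts from the reactant at its lowest located minimum.

At B3LYP-D3(BJ)/def2-SVP the barrier is 40.0 kcal/mol for the trifluoroacetyl member and 36.9 kcal/mol for the cyclopentyl member: the cyclopentyl member has the lower barrier, by 3.1 kcal/mol.

At B3LYP-D3(BJ)/def2-TZVP one finds a barrier of 37.3 kcal/mol for the trifluoroacetyl member and of 33.0 kcal/mol for the cyclopentyl member, a gap of 4.3 kcal/mol with the cyclopentyl member as the lower.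

The trifluoroacetyl member's barrier moves by -2.7 kcal/mol from B3LYP-D3(BJ)/def2-SVP to B3LYP-D3(BJ)/def2-TZVP, the cyclopentyl member's by -3.9 kcal/mol; the gap between the two, counted as the cyclopentyl member's barrier less the trifluoroacetyl member's, changes from -3.1 kcal/mol to -4.3 kcal/mol, by 1.2 kcal/mol.

For the 387 pairs counted in this class, which 306 reactions make up, the same change of level moves a barrier by 3.0 kcal/mol in the median and a pair's gap by 0.4 kcal/mol, sizes without sign; eight of ten gaps move by 0.8 kcal/mol or less; the order that is called at B3LYP-D3(BJ)/def2-SVP, in 267 pairs, stands at B3LYP-D3(BJ)/def2-TZVP in 244, is turned round in none and is too close to call in 23; the count takes in this pair too.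

If a further pair of this class is in question, the estimate of the gap at B3LYP-D3(BJ)/def2-TZVP is the gap at B3LYP-D3(BJ)/def2-SVP, to within 0.8 kcal/mol in eight cases of ten; a barrier by itself moves by 3.0 kcal/mol in the median, at least twice as far as a gap (0.4 kcal/mol); what is counted is what the change of level does to a pair's gap, not the error of either level.

Worked on this pair: a move of 1.2 kcal/mol, beyond the allowance of 0.8 kcal/mol; and the order stands: the lower barrier is the cyclopentyl member's at B3LYP-D3(BJ)/def2-SVP and at B3LYP-D3(BJ)/def2-TZVP.

How often such an estimate holds was counted on some computed cases of the class; for further cases it may hold less often.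

The barriers are better taken from ωB97M-V/def2-TZVP, which on the same geometries gives 47.1 kcal/mol for the trifluoroacetyl member and 42.5 kcal/mol for the cyclopentyl member.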